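`COC(=O)[C@:2]12C(C)(C)C[C@H:8]([CH:5]=[N:1]1)[N:7]=[N:4]2`

What does this bicyclic adduct do along its reaction path, and how high is the barrier?

Let us read the drawing patiently, atom by atom. C2 carries the ester group and is joined to N1, to N4 and to a carbon bearing two methyl groups. C8 carries one hydrogen and is joined to N7, to C5 and to a methylene carbon. N1 and C5 form the imine link, while N4 and N7 form the azo link. Drawn in full, the step is `COC(=O)[C@:2]12C(C)(C)C[C@H:8]([CH:5]=[N:1]1)[N:7]=[N:4]2>>COC(=O)[C:2]1=[N:1][CH:5]=[CH:8]CC1(C)C.[N:7]#[N:4]`.

As drawn, from left to right, this step is a retro-Diels-Alder loss of dinitrogen from the bicyclic adduct of an azine and an alkene.

Two bonds break: C2-N4 and N7-C8. C2-N1 rises to a double bond, C8-C5 rises to a double bond, N4-N7 rises to a triple bond, and C5-N1 drops to a single bond.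

From these structures the forecaster reasoned that the step would run as one concerted event with no intermediate. It argued that a fragment still holding one carbon-nitrogen bond would lose dinitrogen at once. The forecaster expected C2-N4 to lengthen first, arguing that the carbonyl and the lone pair on N1 should stabilise radical or carbanionic character at C2, though it was mistaken to credit that in-plane lone pair, as the imine would help through its π bond instead. It expected C8 to draw help only from the C5-N1 unit. The forecaster judged that the energy released should keep the transition state from coming late, and that stretching two bonds should place it near the middle. It concluded that the transition state would be central. It expected the barrier to lie below that of a simple bridged diazene, since the ester and imine groups should stabilise charge and radical character developing at C2.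

Now we can walk the path itself. The setting, unless another is named: electronic energy, B3LYP-D3(BJ)/def2-SVP, the gas phase, with a barrier measured from the minimum at the reactant end of the path. Bond orders are Wiberg bond orders in the IAO basis.

How many stages does the path have? The blind forecast that the path would run in one stage holds: the path runs in one stage.

Keep your eye on C2-N4 and N7-C8. 1% into the stretch of the path in which the bonds change, the electronic energy at B3LYP-D3(BJ)/def2-SVP in the gas phase stands at 1.1 kcal/mol above the minimum at the reactant end of the path; C2-N4 is 1.59 Å long (bond order 0.85), N7-C8 is 1.55 Å long (0.89).

Where does the transition state lie? 25% of the stretch of the path in which the bonds change lies before the transition state. The blind forecast that the transition state would be central does not hold: the two breaking bonds have made 37% of their change in bond order at the transition state, on average: by that measure (under 40% early, over 60% late) it is early; where it lies on the way, in per cent of the stretch, is another measure.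

And do C2-N4 and N7-C8 change one after the other? The blind forecast that C2-N4 would change before N7-C8 along the path does not hold: along the path C2-N4 and N7-C8 change together. C2-N4 is half changed at 33% of the stretch of the path in which the bonds change, and N7-C8 is half changed at 34% of that stretch.

How high is the barrier, then? The calculation gives a 9.6 kcal/mol barrier in electronic energy above the minimum at the reactant end of the path at ωB97M-V/def2-TZVP//B3LYP-D3(BJ)/def2-SVP in the gas phase. Next comes a 6.1 kcal/mol barrier in electronic energy above the minimum at the reactant end of the path at B3LYP-D3(BJ)/def2-SVP in the gas phase. The blind forecast of 34.0 kcal/mol for the barrier in electronic energy above the minimum at the reactant end of the path at B3LYP-D3(BJ)/def2-SVP in the gas phase came out 27.9 kcal/mol too high.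

Now return to C2-N4 and N7-C8 once more. 98% into the stretch of the path in which the bonds change, the electronic energy at B3LYP-D3(BJ)/def2-SVP in the gas phase stands at 23.9 kcal/mol below the minimum at the reactant end of the path; C2-N4 is 2.44 Å long (bond order 0.05), N7-C8 is 2.57 Å long (0.05). The path goes on beyond the point at 98% of that stretch: the energy there is still 12.5 kcal/mol above the minimum at the product end of the path. The step as a whole comes with a reaction energy of -36.4 kcal/mol in electronic energy between the minima at the two ends of the path at B3LYP-D3(BJ)/def2-SVP in the gas phase.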